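`O=[N+]([O-])c1ccc([C:8]2=[CH:11][C@H:3]3[O:6][C:10](=O)[C@:4]2(Cl)[CH:5]=[CH:9]3)cc1`

Start with the drawing, and find the two bridgehead carbons, C3 and C4. C4 carries a chlorine atom, and its neighbour C8 carries a phenyl ring with a nitro group opposite the point of attachment. C3 carries a hydrogen and the ring oxygen O6. From O6 you walk on to the carbonyl carbon C10, and C10 is bonded to C4, so the ester group forms a bridge of two atoms between C3 and C4. You will find two other bridges of two atoms: C8 and C11 are joined by a double bond, and so are C5 and C9.

Here is the step as drawn: `O=[N+]([O-])c1ccc([C:8]2=[CH:11][C@H:3]3[O:6][C:10](=O)[C@:4]2(Cl)[CH:5]=[CH:9]3)cc1>>O=[C:10]=[O:6].O=[N+]([O-])c1ccc(-[c:8]2[c:4](Cl)[cH:5][cH:9][cH:3][cH:11]2)cc1`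

The step drawn here, read from left to right, is a retro-Diels-Alder loss of carbon dioxide from the bicyclic adduct of a 2-pyrone and an alkyne.

Now read the two sides against each other. C4-C10 breaks and C3-O6 breaks, so the ester bridge leaves the molecule as carbon dioxide, and O6-C10 rises to a double bond. The six carbons left behind, C3, C4, C5, C8, C9 and C11, make up a benzene ring, with the chlorine on C4 and the nitrophenyl group on the adjacent C8.

As you walk the path, note that barriers are counted from the minimum at the reactant end of the path; unless something else is named they are given in electronic energy, in the gas phase, at B3LYP-D3(BJ)/def2-SVP. Note too that the charges are IAO charges and the bond orders are of Wiberg's kind, in the IAO basis.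

Put your eye on C4-C10 and C3-O6, the two bonds that tie the ester bridge to the ring carbons. 2% into the stretch of the path in which the bonds change, the electronic energy at B3LYP-D3(BJ)/def2-SVP in the gas phase stands at 3.5 kcal/mol above the minimum at the reactant end of the path; C4-C10 is 1.60 Å long (bond order 0.83), C3-O6 is 1.58 Å long (0.81).

Where does the transition state lie? The transition state lies at 34% of the stretch of the path in which the bonds change.

How high is that saddle point? The calculation finds a barrier in electronic energy above the minimum at the reactant end of the path at B3LYP-D3(BJ)/def2-SVP in the gas phase that comes to 13.0 kcal/mol. Beside it stands a barrier in electronic energy above the minimum at the reactant end of the path at ωB97M-V/def2-TZVP//B3LYP-D3(BJ)/def2-SVP in the gas phase that comes to 17.7 kcal/mol.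

How far have the bond changes come at the transition state? Judged by how far the bond changes have come at the transition state, 39% on average (under 40% early, over 60% late), the transition state is early; the per cent of the stretch says where it lies on the way, which is another measure.

You can also take the path as a whole: along the path the bonds change in one stage.

Now cross the saddle point and look again at C4-C10 and C3-O6, the same two bonds to the bridge. 96% into the stretch of the path in which the bonds change, the electronic energy at B3LYP-D3(BJ)/def2-SVP in the gas phase stands at 26.1 kcal/mol below the minimum at the reactant end of the path; C4-C10 is 2.38 Å long (bond order 0.08), C3-O6 is 2.30 Å long (0.03).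

Mark this: the point at 96% of that stretch is not the path's end: its energy stands 31.1 kcal/mol above the minimum at the product end of the path. In the calculation the step as a whole comes with a -57.2 kcal/mol reaction energy in electronic energy between the minima at the two ends of the path at B3LYP-D3(BJ)/def2-SVP in the gas phase.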